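Reading the drawing for my own later use: `F[C:8](CCC/[CH:3]=[CH:7]/[CH:4]=[CH2:5])=[CH2:1]>>F[C@@:8]12CCC[C@H:3]1[CH:7]=[CH:4][CH2:5][CH2:1]2`. C8 carries the fluorine and a chain of three methylene groups, and C1 is the methylene end of its double bond. The other end of the chain is attached to C3, which carries one hydrogen. C3 is double-bonded to C7, C7 is single-bonded to C4, and C4 is double-bonded to the methylene end C5. C5-C1 and C3-C8 are the two bonds that form. C4-C7 rises to a double bond, while C5-C4, C7-C3 and C1-C8 each drop to a single bond. The product is drawn with a six-membered ring fused to a five-membered ring. The ring fusion at the saddle point is trans.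

As drawn, from left to right, this step is an intramolecular Diels-Alder reaction.

The forecaster reasoned that the chain would have to span the forming ring while the diene stayed held in place. It expected a trans fusion of these two rings to cost extra energy over an untethered cycloaddition. It thought the fluorine would help a little, but it expected C8 to be harder to bond to with two substituents on it. The forecaster reasoned that trading two pi bonds for two sigma bonds would pay in energy. It expected the trans fusion and the loss of the diene's starting conformation to take back part of that. It mistakenly judged fluorine on a quaternary carbon to be less favourable than on an alkene, when fluorine generally prefers such a saturated carbon.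

Now the height of the climb. The setting, unless another is named: electronic energy, ωB97M-V/def2-TZVP//B3LYP-D3(BJ)/def2-SVP, the gas phase, with a barrier measured from the reactant at its lowest located minimum. The calculation gives a barrier of 28.9 kcal/mol in electronic energy above the reactant at its lowest located minimum at ωB97M-V/def2-TZVP//B3LYP-D3(BJ)/def2-SVP in the gas phase. The blind forecast of 28.0 kcal/mol for the barrier in electronic energy above the reactant at its lowest located minimum at ωB97M-V/def2-TZVP//B3LYP-D3(BJ)/def2-SVP in the gas phase was 0.9 kcal/mol too low, which counts as a hit.

Next, the same saddle point under other methods. One set of structures, the saddle point and the minima on both sides as optimised at B3LYP-D3(BJ)/def2-SVP, gives a barrier in electronic energy above the reactant at its lowest located minimum in the gas phase of 24.1 kcal/mol at B3LYP-D3(BJ)/def2-SVP, 25.7 kcal/mol at M06-2X/6-31G(d), 31.0 kcal/mol at ωB97X-D/def2-TZVP and 28.9 kcal/mol at ωB97M-V/def2-TZVP. With B3LYP-D3(BJ)/def2-SVP as the reference, M06-2X/6-31G(d)//B3LYP-D3(BJ)/def2-SVP gives a barrier, counted from the reactant at its lowest located minimum, that is 1.6 kcal/mol higher, in electronic energy in the gas phase. With B3LYP-D3(BJ)/def2-SVP as the reference, ωB97X-D/def2-TZVP//B3LYP-D3(BJ)/def2-SVP gives a barrier, counted from the reactant at its lowest located minimum, that is 6.9 kcal/mol higher, in electronic energy in the gas phase.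

Last, where the step leads. The path ends on a reaction energy of -40.5 kcal/mol in electronic energy between the minima at the two ends of the path at ωB97M-V/def2-TZVP//B3LYP-D3(BJ)/def2-SVP in the gas phase. The same two minima carry a reaction energy of -36.3 kcal/mol in electronic energy between the minima at the two ends of the path at B3LYP-D3(BJ)/def2-SVP in the gas phase. The step also has a reaction energy of -36.5 kcal/mol in electronic energy between the reactant and the product, each at its lowest located minimum at ωB97M-V/def2-TZVP//B3LYP-D3(BJ)/def2-SVP in the gas phase. The blind forecast of -34.0 kcal/mol for the reaction energy in electronic energy between the reactant and the product, each at its lowest located minimum at ωB97M-V/def2-TZVP//B3LYP-D3(BJ)/def2-SVP in the gas phase was 2.5 kcal/mol too high.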